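`C=[C:7]1[O:6][C:4](=O)[C@@:8]1(C)C(=O)C(F)(F)F`

What has to happen to the bonds in this step, and how firmly can I pin down its barrier?

Start with the bonds that have to change, C8-C7, C4-O6, C8-C4 and O6-C7, and read them off the reaction as drawn: `C=[C:7]1[O:6][C:4](=O)[C@@:8]1(C)C(=O)C(F)(F)F>>C=[C:7]=[O:6].C[C:8](C(=O)C(F)(F)F)=[C:4]=O`. The step drawn here, read from left to right, is a [2+2] cycloreversion of a 4-alkylidene beta-lactone to two ketenes.

Now look at the reactant, `C=[C:7]1[O:6][C:4](=O)[C@@:8]1(C)C(=O)C(F)(F)F`. Its ring has four atoms and runs C7, O6, C4, C8 and back to C7. C7 carries a methylene end outside the ring through a carbon-carbon double bond, and its two ring bonds go to O6 and C8. C4 is the carbonyl carbon of the ring ester: it holds a doubly bonded oxygen outside the ring, and its single bonds go to O6 and C8. C8 is a stereocentre with four carbon neighbours: C7, C4, a methyl group, and a carbonyl group that carries a trifluoromethyl group. It bears no hydrogen.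

Of the four ring bonds, C8-C7 and C4-O6 lie opposite each other, and these two break. No bond forms between atoms that were apart in the reactant. The other two ring bonds remain, and each rises to a double bond: C8-C4 and O6-C7.

Two molecules result. In `C=[C:7]=[O:6]`, C7 bears two double bonds, one to the methylene end and one to O6. In `C[C:8](=[C:4]=O)C(=O)C(F)(F)F`, C8 has three neighbours, the methyl group, the trifluoromethyl-bearing carbonyl group and C4, and C4 bears two double bonds, one to C8 and one to its carbonyl oxygen.

On geometries from B3LYP-D3(BJ)/def2-SVP throughout: electronic energies in the gas phase, with barriers from the reactant at its lowest located minimum. This step's barrier is 47.4 kcal/mol at B3LYP/def2-SVP and 46.1 kcal/mol at B3LYP-D3(BJ)/def2-SVP: it moves by -1.3 kcal/mol. Among the 55 steps of its class computed alike the median move is -1.3 kcal/mol; between -1.8 kcal/mol and -0.9 kcal/mol lie eight of ten: this step lies inside that span. A next step of this class computed alike: its barrier at B3LYP/def2-SVP plus the class's median, give or take 0.5 kcal/mol, is what to expect at B3LYP-D3(BJ)/def2-SVP: it held in eight of ten or more of these steps. For this step the sum is 46.1 kcal/mol and the barrier at B3LYP-D3(BJ)/def2-SVP 46.1 kcal/mol: 0.0 kcal/mol apart, within the allowance; without the median added the miss is 1.3 kcal/mol; this step is itself among the 55 steps counted.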